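`c1ccc([C:5]2=[CH:7][CH:8]=[CH:1]C2)cc1.FC[CH:2]=[O:6]`

A phenyl group sits on C5 of the five-membered ring in `c1ccc([C:5]2=[CH:7][CH:8]=[CH:1]C2)cc1`, and C5 is double-bonded to C7. The opposite end of the diene, C1, carries hydrogen and is double-bonded to C8, and a ring methylene links C1 to C5. In `FC[CH:2]=[O:6]` the carbonyl carbon C2 carries a fluoromethyl group and is double-bonded to O6. The step as drawn is `c1ccc([C:5]2=[CH:7][CH:8]=[CH:1]C2)cc1.FC[CH:2]=[O:6]>>FC[C@H:2]1[C@@H:1]2C[C@@:5](c3ccccc3)([CH:7]=[CH:8]2)[O:6]1`. Two bonds form, C1-C2 and C5-O6. C2-O6 drops to a single bond, C1-C8 and C7-C5 drop to single bonds, and C8-C7 rises to a double bond. In the bicyclic product, C5 holds the phenyl group and O6, while C2 holds the fluoromethyl group.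

As drawn, from left to right, this step is a hetero-Diels-Alder reaction of a diene with a heterodienophile.

At the saddle point the reacting atoms form a ring of six atoms, and the shape is endo. The saddle point and the minima on both sides were optimised at B3LYP-D3(BJ)/def2-SVP, and each other level discussed here is a single point on those geometries. How high is the barrier to closing C1-C2 and C5-O6? How far does that number differ from level to level on these structures, and what of the reaction energy?

Unless something else is named, barriers are counted from the separated molecules and given in electronic energy, in the gas phase, at B3LYP-D3(BJ)/def2-SVP.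

The shifts come first, each counted from the geometry's own level. The route runs by name: the two other levels built on the same functional, then the two built on a second one, one basis set after another. Along the first of these, going from B3LYP-D3(BJ)/def2-SVP to B3LYP/6-31G(d)//B3LYP-D3(BJ)/def2-SVP, in electronic energy in the gas phase, raises the barrier, counted from the separated molecules, by 6.5 kcal/mol (this shift includes the effect of dropping the dispersion correction). For the next stop on the route, going from B3LYP-D3(BJ)/def2-SVP to B3LYP-D3(BJ)/def2-TZVP//B3LYP-D3(BJ)/def2-SVP, in electronic energy in the gas phase, raises the barrier, counted from the separated molecules, by 3.8 kcal/mol. Turning to the second functional, going from B3LYP-D3(BJ)/def2-SVP to PBE0-D3(BJ)/def2-SVP//B3LYP-D3(BJ)/def2-SVP, in electronic energy in the gas phase, lowers the barrier, counted from the separated molecules, by 2.5 kcal/mol. At the last stop, going from B3LYP-D3(BJ)/def2-SVP to PBE0-D3(BJ)/def2-TZVP//B3LYP-D3(BJ)/def2-SVP, in electronic energy in the gas phase, moves the barrier, counted from the separated molecules, by 0.3 kcal/mol: the two values count as about the same.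

Those are differences, and the reader of a paper meets the barriers themselves. The starting point of the route is an 11.3 kcal/mol barrier above the separated molecules, in electronic energy at B3LYP-D3(BJ)/def2-SVP in the gas phase. Its first stop carries a 17.8 kcal/mol barrier above the separated molecules, in electronic energy at B3LYP/6-31G(d)//B3LYP-D3(BJ)/def2-SVP in the gas phase. Next on the route stands a 15.1 kcal/mol barrier above the separated molecules, in electronic energy at B3LYP-D3(BJ)/def2-TZVP//B3LYP-D3(BJ)/def2-SVP in the gas phase. The saddle point then comes out with an 8.8 kcal/mol barrier above the separated molecules, in electronic energy at PBE0-D3(BJ)/def2-SVP//B3LYP-D3(BJ)/def2-SVP in the gas phase. The route ends with an 11.6 kcal/mol barrier above the separated molecules, in electronic energy at PBE0-D3(BJ)/def2-TZVP//B3LYP-D3(BJ)/def2-SVP in the gas phase.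

What, then, separates the two reactants from the bicyclic product? The conversion as drawn starts from a reaction energy of -10.6 kcal/mol between the separate, relaxed molecules of the two sides, in electronic energy at B3LYP-D3(BJ)/def2-SVP in the gas phase. In the same order, the first single point carries a reaction energy of -3.8 kcal/mol between the separate, relaxed molecules of the two sides, in electronic energy at B3LYP/6-31G(d)//B3LYP-D3(BJ)/def2-SVP in the gas phase. The second carries a reaction energy of -3.7 kcal/mol between the separate, relaxed molecules of the two sides, in electronic energy at B3LYP-D3(BJ)/def2-TZVP//B3LYP-D3(BJ)/def2-SVP in the gas phase. The third brings a reaction energy of -19.0 kcal/mol between the separate, relaxed molecules of the two sides, in electronic energy at PBE0-D3(BJ)/def2-SVP//B3LYP-D3(BJ)/def2-SVP in the gas phase. The fourth closes the series with a reaction energy of -13.7 kcal/mol between the separate, relaxed molecules of the two sides, in electronic energy at PBE0-D3(BJ)/def2-TZVP//B3LYP-D3(BJ)/def2-SVP in the gas phase.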